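What can be read off `CN(C)[C:9]([O:6][C@H:5](C1CC1)[CH:3]=[CH2:1])=[CH2:8]` before any energy is known? O6 links two pieces. On one side stands C9, which carries a dimethylamino group and a double bond to the methylene C8. On the other side stands C5, which carries a cyclopropyl ring and the vinyl group made of C3 and C1. To reach `CN(C)[C:9](=[O:6])[CH2:8][CH2:1]/[CH:3]=[CH:5]/C1CC1`, C8-C1 forms and O6-C5 breaks. C9-O6 rises to a double bond, and C5-C3 rises to a double bond. C8-C9 drops to a single bond, and C3-C1 drops to a single bond. At the transition state the reacting atoms form a ring of six atoms in a chair.

How high should the climb be? The forecaster reasoned that the dimethylamino group pushes electron density toward C8 and steadies positive character at C9 while the bond to oxygen stretches. It reasoned that the cyclopropyl group on C5 steadies positive charge growing on the allyl part. Both effects should place the barrier below that of a plain allyl vinyl ether. The reaction energy was expected to be strongly negative, since the forecaster thought that a weak pi bond and the O6-C5 sigma bond are traded for an amide carbonyl and a new sigma bond. The forecaster judged that the new internal alkene next to the cyclopropyl ring would add stabilisation.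

A number means nothing until its convention is fixed: energies are given in electronic energy at ωB97M-V/def2-TZVP//B3LYP-D3(BJ)/def2-SVP in the gas phase, unless something else is named, and a barrier is counted from the reactant at its lowest located minimum. For the saddle point the calculation finds a 23.9 kcal/mol barrier in electronic energy above the reactant at its lowest located minimum at ωB97M-V/def2-TZVP//B3LYP-D3(BJ)/def2-SVP in the gas phase. On the height, the blind forecast of 23.0 kcal/mol for the barrier in electronic energy above the reactant at its lowest located minimum at ωB97M-V/def2-TZVP//B3LYP-D3(BJ)/def2-SVP in the gas phase was 0.9 kcal/mol too low, which counts as a hit. What does the product side show? The blind forecast of -27.0 kcal/mol for the reaction energy in electronic energy between the separate, relaxed molecules of the two sides at ωB97M-V/def2-TZVP//B3LYP-D3(BJ)/def2-SVP in the gas phase was 5.6 kcal/mol too high.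

Does the starting point of the count matter? The same saddle point also stands as a 23.0 kcal/mol barrier in electronic energy above the minimum at the reactant end of the path at ωB97M-V/def2-TZVP//B3LYP-D3(BJ)/def2-SVP in the gas phase.

What do other levels make of the same geometries? Side by side, on the geometries optimised at B3LYP-D3(BJ)/def2-SVP, the saddle point's and those of the minima on both sides, the barrier in electronic energy above the reactant at its lowest located minimum in the gas phase comes to 18.4 kcal/mol at B3LYP-D3(BJ)/def2-SVP, 19.3 kcal/mol at B3LYP/6-31G(d), 24.0 kcal/mol at M06-2X/6-311+G(d,p), 24.6 kcal/mol at M06-2X/6-31G(d) and 23.9 kcal/mol at ωB97M-V/def2-TZVP. Against the geometry's own level, in electronic energy in the gas phase, the change from B3LYP-D3(BJ)/def2-SVP to M06-2X/6-31G(d)//B3LYP-D3(BJ)/def2-SVP raises the barrier, counted from the reactant at its lowest located minimum, by 6.2 kcal/mol. Likewise, in electronic energy in the gas phase, the change from B3LYP-D3(BJ)/def2-SVP to B3LYP/6-31G(d)//B3LYP-D3(BJ)/def2-SVP moves the barrier, counted from the reactant at its lowest located minimum, by 0.9 kcal/mol, which counts as about the same.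

Which change does a surrounding medium bring? For the polar case, going from the gas phase to a conductor-like polarizable continuum model of acetonitrile at B3LYP-D3(BJ)/def2-SVP, in electronic energy, lowers the barrier, counted from the reactant at its lowest located minimum, by 1.1 kcal/mol. With the other medium, going from the gas phase to the SMD (solvation model based on density) continuum model of toluene at B3LYP-D3(BJ)/def2-SVP, in electronic energy, moves the barrier, counted from the reactant at its lowest located minimum, by 0.7 kcal/mol, which counts as about the same.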